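Ester group on the diazo carbon, methyl group on one alkene carbon of a small ring: `COC(=O)[CH:8]=[N+:7]=[N-:2].C[C:9]1=[CH:4]C1>>COC(=O)[C@H:8]1[N:7]=[N:2][C@@H:4]2C[C@:9]12C`. The step drawn here, read from left to right, is a 1,3-dipolar cycloaddition of a diazo compound to an alkene.

The diazo partner is methyl diazoacetate. Its carbon C8 carries one hydrogen and the methyl ester group, attached through the carbonyl carbon, and is joined to the central nitrogen N7, which has the formal plus charge. The terminal nitrogen N2 has the formal minus charge and carries no substituent. The alkene is a methylcyclopropene, a ring of three carbons: C9, C4 and an unlabelled methylene carbon. The double bond C9-C4 lies inside that ring. C9 carries the methyl group, C4 carries one hydrogen, and each is also bonded to the methylene carbon.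

C8-C9 forms and N2-C4 forms. The ester-bearing carbon is therefore joined to the methyl-bearing carbon, and the terminal nitrogen to the alkene carbon with the hydrogen. C8-N7 drops to a single bond, and C9-C4 drops to a single bond. N7-N2 is drawn as a double bond on both sides of the arrow.

New in the product is a five-membered ring of C8, N7, N2, C4 and C9, which shares the C9-C4 bond with the three-membered ring, and the formal charges are gone. C8 now bears the ester group, its hydrogen, N7 and C9. C4 bears N2 beside its hydrogen, and C9 bears C8 beside its methyl group, with no hydrogen on it. The drawing gives a defined configuration at C8, C4 and C9.

Gas phase, electronic energies, barriers from the separated molecules; the geometries come from B3LYP-D3(BJ)/def2-SVP. At B3LYP/def2-SVP this step's barrier is 18.2 kcal/mol, at B3LYP-D3(BJ)/def2-SVP 10.0 kcal/mol: a move by -8.2 kcal/mol. The class's own record, 633 steps computed alike: a median move of -8.4 kcal/mol, eight of ten from -10.2 kcal/mol to -6.8 kcal/mol: this step lies inside that span. The barrier at B3LYP/def2-SVP with the class's median added came within 1.8 kcal/mol of the barrier at B3LYP-D3(BJ)/def2-SVP in eight of ten or more of these steps: allow for as much on a next step of the class. For this step too the sum came within the allowance: 9.8 kcal/mol, 0.2 kcal/mol from its barrier at B3LYP-D3(BJ)/def2-SVP.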